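Which bonds have to be made and broken in `Cl[C:6]#[N+:7][O-:8].COC(=O)[C:1]1=[CH:4]CCC1=O>>COC(=O)[C@@:1]12C(=O)CC[C@@H:4]1[C:6](Cl)=[N:7][O:8]2`, and how high is the barrier of this step?

As drawn, from left to right, this step is a 1,3-dipolar cycloaddition of a nitrile oxide to an alkene. The bonds to be made are C6-C4 and O8-C1, each joining one molecule to the other. No bond breaks outright. Two drawn bonds change their order: C6-N7 drops to a double bond and C4-C1 drops to a single bond.

Take the two molecules in turn. The open-chain partner is `[O-:8][N+:7]#[C:6]Cl`, a row of three atoms: C6, N7 and O8. C6 carries a chlorine atom and a triple bond to N7, N7 carries a formal positive charge, and O8, at the other end, carries a formal negative charge.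

The other molecule is `COC(=O)[C:1]1=[CH:4]CCC1=O`, a five-membered carbon ring with one double bond, between C1 and C4. C1 bears the methyl ester group, and its other ring neighbour is the ketone carbon. C4 bears one hydrogen atom, and its other ring neighbour is a methylene group. A second methylene group links that one to the ketone carbon and closes the ring. Each end of the double bond receives a different end of the three-atom row: C4 takes C6, and C1 takes O8.

The product `COC(=O)[C@:1]12[O:8][N:7]=[C:6](Cl)[C@H:4]1CCC2=O` has a new five-membered ring of C1, C4, C6, N7 and O8, fused to the carbon ring along C4-C1. C1 now bears O8 beside the ester group and the ketone carbon, C4 bears C6 beside its hydrogen atom, and C6 still bears the chlorine atom. The formal charges are gone, and C1 and C4 are drawn as stereocentres.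

Gas phase, electronic energies, barriers from the complex of the two partners; the geometries come from B3LYP-D3(BJ)/def2-SVP. From the separated molecules this step's barrier at B3LYP-D3(BJ)/def2-SVP reads 1.9 kcal/mol; they first bind to a complex 6.8 kcal/mol below them, and from that complex the barriers here are counted. Keep basis-set superposition in mind: with a double-zeta basis, partners that sit close use each other's basis functions, so the complex and the saddle point both come out a few kcal/mol too low relative to the separated molecules. +1.1 kcal/mol: by so much this step's barrier moves from B3LYP-D3(BJ)/def2-SVP, 8.7 kcal/mol, to B3LYP-D3(BJ)/def2-TZVP, 9.8 kcal/mol. The class's own record, 1,474 steps computed alike: a median move of +0.7 kcal/mol, eight of ten from +0.1 kcal/mol to +1.2 kcal/mol: this step lies inside that span. What to allow for on a next step of this class computed alike: 0.6 kcal/mol around the barrier at B3LYP-D3(BJ)/def2-SVP with the class's median added, as in eight of ten or more of these steps. For this step too the sum came within the allowance: 9.4 kcal/mol, 0.4 kcal/mol from its barrier at B3LYP-D3(BJ)/def2-TZVP; taken as it is, the barrier at B3LYP-D3(BJ)/def2-SVP misses that at B3LYP-D3(BJ)/def2-TZVP by 1.1 kcal/mol; this step is one of the 1,474 steps counted.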